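`[CH2:1]=[S+:3][O-:9].C[C:4](C)=[CH:8]C(F)(F)F>>C[C:4]1(C)[O:9][S:3][CH2:1][C@@H:8]1C(F)(F)F`

`[CH2:1]=[S+:3][O-:9].C[C:4](C)=[CH:8]c1ccncc1>>C[C:4]1(C)[O:9][S:3][CH2:1][C@@H:8]1c1ccncc1`

Read from left to right, both reactions drawn here are of one class: each is a 1,3-dipolar cycloaddition of a sulfine (a thiocarbonyl oxide) to an alkene.

The trifluoromethyl member and the 4-pyridyl member start from the same sulfine: the methylene carbon C1 is double-bonded to S3, and S3 also carries O9, with a positive charge drawn on S3 and a negative charge on O9. The alkene partners share a core as well: C4 bears two methyl groups and is double-bonded to C8, which bears one hydrogen. In both members, C1-C8 forms and O9-C4 forms. C1-S3 drops to a single bond, and C8-C4 drops to a single bond. No bond is drawn as breaking. The one group that is changed stands directly on C8, an atom that gains a bond. In the trifluoromethyl member it is a carbon bearing three fluorines; in the 4-pyridyl member it is a six-membered ring holding one nitrogen, joined to C8 through the ring carbon opposite that nitrogen. Each product is a five-membered ring running C4, O9, S3, C1, C8 and back to C4, drawn with no formal charges. The two methyl groups stay on C4, and C8 keeps its hydrogen and the changed group.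

No lower barrier is named where the two lie within 1.0 kcal/mol; a barrier means, for both members, the height above the separated molecules; every barrier below is computed at B3LYP-D3(BJ)/def2-SVP in the gas phase; one set of geometries, from B3LYP-D3(BJ)/def2-SVP, serves both kinds of energy, and the harmonic frequencies come from there too; 298.15 K and 1 atm, ideal gas, are the conditions of the free energies; the free energy, unlike the electronic energy, counts that two separate molecules give up free motion to reach one saddle point.

In electronic energy the calculation gives 5.9 kcal/mol for the trifluoromethyl member and 7.3 kcal/mol for the 4-pyridyl member, a gap of 1.4 kcal/mol with the trifluoromethyl member as the lower.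

The barriers in free energy are 20.8 kcal/mol for the trifluoromethyl member and 21.8 kcal/mol for the 4-pyridyl member: 1.0 kcal/mol apart, and so too close to call.

The trifluoromethyl member's barrier moves by +14.9 kcal/mol from electronic energy to free energy, the 4-pyridyl member's by +14.5 kcal/mol; taken as the 4-pyridyl member's barrier less the trifluoromethyl member's, the gap is +1.4 kcal/mol in electronic energy and +1.0 kcal/mol in free energy, a move of 0.4 kcal/mol.

Taking the counted pairs of the class together, 436 pairs of 356 reactions, by size, the median move is 14.8 kcal/mol for a barrier and 0.4 kcal/mol for a gap, and eight gaps of ten move by 0.8 kcal/mol or less; the order that is called in electronic energy, in 297 pairs, stands in free energy in 245, is turned round in none and is too close to call in 52; this pair is among those counted.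

Where a further pair of the class comes in, the gap in electronic energy stands for the gap in free energy, give or take 0.8 kcal/mol in eight cases of ten; a single barrier is another matter: its median move, 14.8 kcal/mol, is at least twice the gap's, 0.4 kcal/mol; what is counted is what the change of the kind of energy does to a pair's gap, not the error of the harmonic treatment.

Worked on this pair: a move of 0.4 kcal/mol, within the allowance of 0.8 kcal/mol; the pair's order, called in electronic energy, comes too close to call in free energy.

How often such an estimate holds was counted on some computed cases of the class; for further cases it may hold less often.

The def2-SVP basis is too small for the bonds of oxidised sulfur. Outside that comparison, on the same geometries, the more reliable ωB97M-V/def2-TZVP gives electronic barriers of 17.3 kcal/mol for the trifluoromethyl member and 18.0 kcal/mol for the 4-pyridyl member.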